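What has to happen to the bonds in `C/[C:5](=[CH:7]/[C:2](c1ccccc1Cl)=[O:9])[O:1][SiH3:8]>>C[C:5](/[CH:7]=[C:2](/c1ccccc1Cl)[O:9][SiH3:8])=[O:1]`, and how high is the barrier of this step?

Let us begin with the bonds that have to be made and broken: O9-Si8 has to form and O1-Si8 has to break. As drawn, from left to right, this step is a 1,5-shift of a silyl group between the two oxygens of a silyl enol ether of a 1,3-dicarbonyl compound.

Now read the reactant, `C/[C:5](=[CH:7]/[C:2](=[O:9])c1ccccc1Cl)[O:1][SiH3:8]`, from left to right. A methyl group is attached to C5. C5 also carries O1 and has a double bond to C7. O1 is the oxygen that holds the silyl group: it is bonded to C5 on one side and to Si8 on the other, and Si8 carries three hydrogens besides. C7 bears one hydrogen and has a single bond to C2. C2 is a carbonyl carbon: it has a double bond to O9 and a single bond to an aryl ring of six carbons, and that ring has a chlorine on the carbon next to the one joined to C2. O9 bears nothing else. The chain O1, C5, C7, C2, O9 is five atoms long and joins the two oxygens through three carbons, and Si8 is attached at its O1 end.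

With Si8 on O9, the bonds of the chain are drawn anew. O9-C2 drops to a single bond. C2-C7 rises to a double bond. C7-C5 drops to a single bond. C5-O1 rises to a double bond. In the product, `C[C:5](=[O:1])/[CH:7]=[C:2](\[O:9][SiH3:8])c1ccccc1Cl`, the ketone carbonyl stands at C5, and O9 is the oxygen that bears the silyl group. The methyl group, the hydrogen on C7 and the chlorinated aryl ring stay on their carbons.

Both barriers count from the reactant at its lowest located minimum, at B3LYP-D3(BJ)/def2-SVP, with geometries and harmonic frequencies of that level, as an ideal gas at 298.15 K and 1 atm; in this class one molecule passes through the saddle point. The Gibbs free energy of activation is the electronic barrier plus the changes in zero-point energy and thermal enthalpy, plus the entropy term, which is minus the temperature times the change in entropy. In electronic energy 4.6 kcal/mol, in free energy 5.2 kcal/mol: this reaction's correction comes to +0.6 kcal/mol. By itself the entropy term is +1.3 kcal/mol: on one molecule's way to the saddle point, translation and nearly all rotation stay as they were. 106 reactions of the class are counted: their median correction is +1.2 kcal/mol, and four of five run from +0.4 kcal/mol to +2.2 kcal/mol; here it lies inside that range. For a further reaction of the class: its electronic barrier plus 1.2 kcal/mol, margin 1.0 kcal/mol: enough in at least four of five counted reactions. Here: 4.6 kcal/mol plus 1.2 kcal/mol makes 5.8 kcal/mol, against 5.2 kcal/mol computed: 0.6 kcal/mol apart, inside the margin.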